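The reaction `C[c:3]1nc[cH:5][n:4][n:1]1.CC[C:2]#[CH:8]>>CC[c:2]1[c:3](C)nc[cH:5][cH:8]1.[N:4]#[N:1]` carries a methyl group on C3 and an ethyl group on C2, while C5 and C8 each bear one hydrogen. As drawn, from left to right, this step is a Diels-Alder reaction of a triazine or pyridazine with an alkyne in which dinitrogen leaves in the same kinetic step. From the saddle point the path followed at this level leads down to the aromatic ring and dinitrogen and passes the bicyclic adduct's geometry without stopping at a minimum. One reactant is a methyl-substituted triazine, a six-membered ring of three carbons and three nitrogens. In that ring N1 and N4 are bonded to each other, N1 is bonded to C3, and N4 is bonded to C5. The third nitrogen is unlabelled and is bonded to C3 and to an unlabelled ring carbon that bears one hydrogen. The other reactant is a terminal alkyne with four carbons, in which C2 and C8 are joined by a triple bond and C8 is the terminal carbon. On the product side stand a disubstituted pyridine and dinitrogen. C3-C2 and C5-C8 are the new bonds, and C3-N1 and N4-C5 break. N1 and N4 leave the ring as dinitrogen, joined by a triple bond, and the C2-C8 triple bond becomes an aromatic ring bond. The unlabelled nitrogen is the one ring nitrogen of the pyridine, where C3 stands between it and C2. The methyl group on C3 and the ethyl group on C2 now sit on neighbouring ring carbons, and C8 is a ring carbon bonded to C2 and C5. Reaction energies are differences between the separate, relaxed molecules of the two sides; electronic energies in the gas phase are used throughout; only the level of the energy changes: the geometries are those of B3LYP-D3(BJ)/def2-SVP. From B3LYP-D3(BJ)/def2-SVP to B3LYP-D3(BJ)/def2-TZVP this step's reaction energy goes from -95.9 kcal/mol to -94.8 kcal/mol: the reaction energy shifts by +1.1 kcal/mol. Over 156 counted steps of this class, the shift has a median of +1.0 kcal/mol, eight of ten from 0.0 kcal/mol to +1.7 kcal/mol; this step, one of those counted, lies inside that span. Given a further step of the class, the class's rule gives its reaction energy at B3LYP-D3(BJ)/def2-TZVP as the one at B3LYP-D3(BJ)/def2-SVP plus 1.0 kcal/mol; the margin is 1.0 kcal/mol, as far as that span reaches from the median; it is the shift's spread that the margin measures: how near either level comes to the true value is another matter. Applied to this step, the rule turns -95.9 kcal/mol into -94.9 kcal/mol (plus 1.0 kcal/mol); at B3LYP-D3(BJ)/def2-TZVP the calculation gives -94.8 kcal/mol; 0.1 kcal/mol apart, inside the margin.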